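`Brc1ccc(-[c:7]2[n:2][n:9][cH:6][n:1][n:5]2)cc1.C[C:11]#[CH:3]`

Read off the drawing, the tetrazine ring carries a para-bromophenyl group on C7 and a hydrogen on C6, and the propyne carries a methyl group on C11 and a hydrogen on C3: `Brc1ccc(-[c:7]2[n:2][n:9][cH:6][n:1][n:5]2)cc1.C[C:11]#[CH:3]>>C[C:11]1=[CH:3][C@:7]2(c3ccc(Br)cc3)[N:2]=[N:9][C@H:6]1[N:1]=[N:5]2`. The step drawn here, read from left to right, is a Diels-Alder reaction of an azine with an alkyne.

The left side holds two molecules. One is a six-membered ring of four nitrogen atoms and two carbon atoms, in which the pairs N2-N9 and N5-N1 separate C7 from C6 on either path round the ring. The other is propyne, a three-carbon alkyne whose triple bond is C3-C11. The right side holds one molecule, a bicyclic compound with C7 and C6 as its bridgeheads, linked through the bridges N2-N9, N5-N1 and C3-C11. Every atom of both reactants stands in this product, with nothing split off. The two ends of the alkyne differ and so do the two ring carbons, so two pairings of the ends are conceivable. The pairing drawn here is a single one: C7-C3 forms, and C6-C11 forms. These are the two new bonds of the step, and the drawing shows no bond broken outright. The remaining changes are changes of order. C3-C11, triple on the left, drops to a double bond. N5-N1 and N2-N9 each rise to a double bond. C7-N5, C7-N2, N1-C6 and N9-C6 each drop to a single bond. In the product, C7 and C6 are both drawn as stereocentres with a defined configuration.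

In this class two molecules become one; the level is B3LYP-D3(BJ)/def2-SVP in the gas phase, for geometries and harmonic frequencies too; each reaction energy is the difference between the separate, relaxed molecules of the two sides: what the product side has, less what the reactant side has. This step has an electronic reaction energy of -34.4 kcal/mol; with zero-point energy it stands at -31.3 kcal/mol: a correction of +3.1 kcal/mol. Every vibration keeps some energy even at absolute zero, its zero-point energy, and the correction is the change of that energy; two molecules end as one, so free motion has turned into further vibrations, and the product side holds more zero-point energy. Leaving the class aside and counting all 30,156 computed steps in which two molecules become one, none larger than 28 non-hydrogen atoms, the middle one of the corrections is +4.5 kcal/mol; four in five stay between +3.4 kcal/mol and +5.6 kcal/mol; for a step whose class is not counted, that gives the rule by the count of molecules: electronic reaction energy plus 4.5 kcal/mol, margin 1.1 kcal/mol. That margin comes from the classes counted, most of them cycloadditions, and holds less often outside them. Narrowed to this class (182 counted steps) the median correction is +3.5 kcal/mol and four in five fall between +3.0 kcal/mol and +3.9 kcal/mol; this step's own correction lies inside that range. For a further step of the class: add 3.5 kcal/mol to its electronic reaction energy to obtain the one with zero-point energy; margin 0.5 kcal/mol, that range's farthest reach from its median, which covers at least four in five of the counted steps; the two margins come from how far the corrections scatter; the error of the level itself is in neither. Here the rule by the count of molecules yields -29.9 kcal/mol and the calculation -31.3 kcal/mol: a gap of 1.4 kcal/mol, outside that rule's margin of 1.1 kcal/mol. With the class known, -34.4 kcal/mol plus 3.5 kcal/mol comes to -30.9 kcal/mol, which leaves 0.4 kcal/mol to the computed -31.3 kcal/mol, inside the class's margin of 0.5 kcal/mol; of the two the class's rule lands nearer.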